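`[H]/N=[C:2](N(C)N)\[N:5]=[C:1](\C)[NH2:6]`

Look at the ring in which the bonds change: at the saddle point the reacting atoms C1, N5, C2 and N6 form a ring of four atoms. Where do these atoms sit in the starting molecule? Read it off `[H]/N=[C:2](N(C)N)\[N:5]=[C:1](\C)[NH2:6]`. C1 carries a methyl group and the amino nitrogen N6, and it is doubly bonded to N5. N5 in turn is singly bonded to C2, the carbon that also holds an imine nitrogen and the methylated hydrazine group.

What has to happen? Follow the whole step, `[H]/N=[C:2](N(C)N)\[N:5]=[C:1](\C)[NH2:6]>>[H]/N=[C:2](/N(C)N)[NH2:6].C[C:1]#[N:5]`. The amino group on N6 changes its carbon. C2-N6 forms, and C1-N6 breaks. C2-N5 breaks as well. C1-N5 rises to a triple bond, as the drawn structures show. You are left with two molecules: `[H]/N=[C:2](\[NH2:6])N(C)N`, in which N6 now stands on C2, and `C[C:1]#[N:5]`, which takes C1, N5 and the methyl group along.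

Now you need an energy, and with it a convention. Note it once: barriers are counted from the minimum at the reactant end of the path; unless something else is named they are given in electronic energy, in the gas phase, at B3LYP-D3(BJ)/def2-SVP. The saddle point and the minima on both sides of it were optimised there, and every other level you will meet is a single point on those structures.

So here are the open questions. What does going to another level do to the height of this barrier? And what does the dispersion term contribute to it?

Take the dispersion term as your start, staying with the same basis set: at B3LYP-D3(BJ)/def2-SVP, in electronic energy, the D3(BJ) dispersion term lowers the barrier, counted from the minimum at the reactant end of the path, by 1.2 kcal/mol.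

Then change to the next level. For this amino transfer, going from B3LYP-D3(BJ)/def2-SVP to M06-2X/def2-TZVP//B3LYP-D3(BJ)/def2-SVP, in electronic energy in the gas phase, moves the barrier, counted from the minimum at the reactant end of the path, by 0.2 kcal/mol, which counts as about the same.

And the remaining level? For the same saddle point, going from B3LYP-D3(BJ)/def2-SVP to ωB97M-V/def2-TZVP//B3LYP-D3(BJ)/def2-SVP, in electronic energy in the gas phase, moves the barrier, counted from the minimum at the reactant end of the path, by 0.9 kcal/mol, which counts as about the same.

Only now write down the barriers themselves, in that order of levels. In the calculation, with the saddle point and the minima on both sides kept as optimised at B3LYP-D3(BJ)/def2-SVP, the barrier in electronic energy above the minimum at the reactant end of the path in the gas phase comes to 78.7 kcal/mol at B3LYP-D3(BJ)/def2-SVP, 79.9 kcal/mol at B3LYP/def2-SVP, 78.8 kcal/mol at M06-2X/def2-TZVP and 77.8 kcal/mol at ωB97M-V/def2-TZVP.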